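Take the reaction as drawn, `c1ccc([C:1]#[N+:6][S-:4])cc1.CC(=O)OC[C:5]#[C:2]C>>CC(=O)OC[c:5]1[s:4][n:6][c:1](-c2ccccc2)[c:2]1C`, and look at which groups sit on or next to the reacting atoms. In `[S-:4][N+:6]#[C:1]c1ccccc1`, C1 carries the phenyl ring and is bonded to N6, and N6 is bonded to S4. In `C[C:2]#[C:5]COC(C)=O`, C2 carries a methyl group, while C5 carries a methylene group that links it to the oxygen of the ester group. Which bonds must form? You can read them off the product `CC(=O)OC[c:5]1[s:4][n:6][c:1](-c2ccccc2)[c:2]1C`: C1-C2 and S4-C5, and they close a ring of five atoms. As drawn, from left to right, this step is a 1,3-dipolar cycloaddition of a nitrile sulfide to an alkyne.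

Now you have two open questions. How high is the barrier of this step, and how far does that number differ from level to level? Where do the structures come from? The saddle point and the minima on both sides were optimised at B3LYP-D3(BJ)/def2-SVP, and every other level here is a single point on those geometries.

Unless something else is named, an energy here is an electronic energy at B3LYP-D3(BJ)/def2-SVP in the gas phase and a barrier is counted from the separated molecules. The calculation gives an 8.6 kcal/mol barrier at B3LYP-D3(BJ)/def2-SVP in the gas phase, in electronic energy, above the separated molecules. For the whole step you have a -77.5 kcal/mol reaction energy at B3LYP-D3(BJ)/def2-SVP in the gas phase, in electronic energy, between the separate, relaxed molecules of the two sides.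

Keep the functional and change the basis set. What do you get? On those geometries you find an 11.0 kcal/mol barrier at B3LYP-D3(BJ)/def2-TZVP//B3LYP-D3(BJ)/def2-SVP in the gas phase, in electronic energy, above the separated molecules, along with a -74.1 kcal/mol reaction energy at B3LYP-D3(BJ)/def2-TZVP//B3LYP-D3(BJ)/def2-SVP in the gas phase, in electronic energy, between the separate, relaxed molecules of the two sides. From B3LYP-D3(BJ)/def2-SVP to B3LYP-D3(BJ)/def2-TZVP//B3LYP-D3(BJ)/def2-SVP the barrier, counted from the separated molecules, rises by 2.4 kcal/mol; both barriers are in electronic energy in the gas phase.

Next, return to the original basis set and change the functional. Here you find an 8.2 kcal/mol barrier at PBE0-D3(BJ)/def2-SVP//B3LYP-D3(BJ)/def2-SVP in the gas phase, in electronic energy, above the separated molecules, and for the whole step a -87.5 kcal/mol reaction energy at PBE0-D3(BJ)/def2-SVP//B3LYP-D3(BJ)/def2-SVP in the gas phase, in electronic energy, between the separate, relaxed molecules of the two sides. From B3LYP-D3(BJ)/def2-SVP to PBE0-D3(BJ)/def2-SVP//B3LYP-D3(BJ)/def2-SVP the barrier, counted from the separated molecules, moves by 0.4 kcal/mol: the two values count as about the same; both barriers are in electronic energy in the gas phase.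

A third functional enters on that same basis set. This time you read a 12.2 kcal/mol barrier at ωB97X-D/def2-SVP//B3LYP-D3(BJ)/def2-SVP in the gas phase, in electronic energy, above the separated molecules, beside a -84.0 kcal/mol reaction energy at ωB97X-D/def2-SVP//B3LYP-D3(BJ)/def2-SVP in the gas phase, in electronic energy, between the separate, relaxed molecules of the two sides. From B3LYP-D3(BJ)/def2-SVP to ωB97X-D/def2-SVP//B3LYP-D3(BJ)/def2-SVP the barrier, counted from the separated molecules, rises by 3.6 kcal/mol; both barriers are in electronic energy in the gas phase.

What happens when this third functional gets the other basis set? On those geometries you arrive at a 14.6 kcal/mol barrier at ωB97X-D/def2-TZVP//B3LYP-D3(BJ)/def2-SVP in the gas phase, in electronic energy, above the separated molecules, with a -81.3 kcal/mol reaction energy at ωB97X-D/def2-TZVP//B3LYP-D3(BJ)/def2-SVP in the gas phase, in electronic energy, between the separate, relaxed molecules of the two sides. From B3LYP-D3(BJ)/def2-SVP to ωB97X-D/def2-TZVP//B3LYP-D3(BJ)/def2-SVP the barrier, counted from the separated molecules, rises by 6.0 kcal/mol; both barriers are in electronic energy in the gas phase.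

One level remains, with a functional and a basis set of its own. On the same geometries you get a 12.8 kcal/mol barrier at M06-2X/6-31G(d)//B3LYP-D3(BJ)/def2-SVP in the gas phase, in electronic energy, above the separated molecules, and for the whole step a -80.2 kcal/mol reaction energy at M06-2X/6-31G(d)//B3LYP-D3(BJ)/def2-SVP in the gas phase, in electronic energy, between the separate, relaxed molecules of the two sides. From B3LYP-D3(BJ)/def2-SVP to M06-2X/6-31G(d)//B3LYP-D3(BJ)/def2-SVP the barrier, counted from the separated molecules, rises by 4.2 kcal/mol; both barriers are in electronic energy in the gas phase.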